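`c1ccc([N+:3](=[CH2:9])[O-:6])cc1.O=C1OC(=O)[CH:8]=[CH:5]1`

I read a scheme the way I read any bench plan: what sits on what. On the nitrone, C9 is a plain methylene end with two hydrogens, double-bonded to N3. N3 carries the formal plus charge, a phenyl ring and O6, and O6 carries the formal minus charge. So the reacting run is C9, N3, O6, with a carbon at one end and an oxygen at the other. On the other molecule, C5 and C8 are the two carbons of a ring double bond. Each has one hydrogen and each is joined to a carbonyl carbon of a five-membered anhydride ring, so the two alkene carbons look alike as drawn.

Here is the reaction as drawn: `c1ccc([N+:3](=[CH2:9])[O-:6])cc1.O=C1OC(=O)[CH:8]=[CH:5]1>>O=C1OC(=O)[C@H:8]2[O:6][N:3](c3ccccc3)[CH2:9][C@@H:5]12`.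

The step drawn here, read from left to right, is a 1,3-dipolar cycloaddition of a nitrone to an alkene.

Two bonds form, C9-C5 and O6-C8. C9-N3 drops to a single bond, and C5-C8 drops to a single bond. The phenyl ring stays on N3 and the anhydride ring stays whole. The product has a new five-membered ring of N3, C9, C5, C8 and O6, sharing its C5-C8 edge with the anhydride.

Now to the calculation. Here the level is B3LYP-D3(BJ)/def2-SVP in the gas phase, energies are told in electronic energy and a barrier is measured from the complex of the two partners, save where something else is named. The bond orders are of Wiberg's kind, in the IAO basis and the charges are IAO charges.

Take the atom pairs C9 and C5, O6 and C8, on the climb: at 26% of the stretch of the path in which the bonds change, the electronic energy at B3LYP-D3(BJ)/def2-SVP in the gas phase is 4.9 kcal/mol above the complex of the two partners, with C9-C5 at 2.34 Å (bond order 0.20), O6-C8 at 2.30 Å (0.18).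

Where does the transition state lie? The transition state lies at 44% of the stretch of the path in which the bonds change.

How high is the climb? The path itself has a barrier that comes to 7.1 kcal/mol in electronic energy above the complex of the two partners at B3LYP-D3(BJ)/def2-SVP in the gas phase. Beside it stands a barrier that comes to 10.5 kcal/mol in electronic energy above the complex of the two partners at ωB97M-V/def2-TZVP//B3LYP-D3(BJ)/def2-SVP in the gas phase.

How far have the two forming bonds come at that saddle point? The two forming bonds have made 37% of their change in bond order at the transition state, on average: by that measure (under 40% early, over 60% late) it is early; where it lies on the way, in per cent of the stretch, is another measure.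

The path runs in one stage. At the transition state the reacting atoms form a ring of five atoms, and the arrangement is endo: the rest of the alkene's ring, the ring that holds C5 and C8, points to the side of N3.

Now look at C9-C5 and O6-C8 on the other side of the transition state: at 74% of the stretch of the path in which the bonds change, the electronic energy at B3LYP-D3(BJ)/def2-SVP in the gas phase is 3.1 kcal/mol below the complex of the two partners, with C9-C5 at 1.68 Å (bond order 0.84), O6-C8 at 1.91 Å (0.60).

The path goes on beyond the point at 74% of that stretch: the energy there is still 19.6 kcal/mol above the minimum at the product end of the path. The calculation gives a reaction energy that comes to -22.7 kcal/mol in electronic energy between the minima at the two ends of the path at B3LYP-D3(BJ)/def2-SVP in the gas phase.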